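`CCC(C)(C)[C:8]#[CH:2].C[BH:3]C`

Carbon C8 of the triple bond carries a carbon bearing two methyl groups and an ethyl group, C2 at the other end carries one hydrogen, and boron B3 carries two methyl groups and the hydrogen H3: `CCC(C)(C)[C:8]#[CH:2].C[BH:3]C>>CCC(C)(C)/[CH:8]=[CH:2]/[B:3](C)C`. The step drawn here, read from left to right, is a hydroboration of an alkyne by a free monomeric borane, boron and hydrogen adding to one side over four centres.

The left side has two molecules. One is the terminal alkyne `[CH:2]#[C:8]C(C)(C)CC`, with C2-C8 as its triple bond at the end of the chain. The other is dimethylborane `C[BH:3]C`, whose boron has three neighbours: two methyl carbons and H3. The right side has one molecule, `CCC(C)(C)/[CH:8]=[CH:2]/[B:3](C)C`, in which C2-C8 is drawn as a double bond. Two bonds are new on the product side, C2-B3 and C8-H3. One bond is gone, B3-H3, as H3 passes from B3 to C8. In the product, C2 bears the dimethylboryl group and its own hydrogen, while C8 bears the former H3 and the carbon with the methyl and ethyl groups. Boron B3 has three carbon neighbours, C2 and the two methyl carbons. Across the double bond, B3 and that alkyl carbon are drawn trans, with B3 and H3 on the same side.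

By reaction energy is meant the difference between the separate, relaxed molecules of the two sides; the comparison is of electronic energies in the gas phase; only the level of the energy changes: the geometries are those of B3LYP-D3(BJ)/def2-SVP. For this step the calculation gives a reaction energy of -53.9 kcal/mol at B3LYP-D3(BJ)/def2-SVP and of -49.4 kcal/mol at B3LYP-D3(BJ)/def2-TZVP; that is a shift of +4.5 kcal/mol. Over 104 counted steps of this class, the shift has a median of +4.4 kcal/mol, eight of ten from +4.0 kcal/mol to +5.3 kcal/mol; among those counted, this step lies inside that span. For a further step of this class, add 4.4 kcal/mol to the value at B3LYP-D3(BJ)/def2-SVP, and the result estimates its reaction energy at B3LYP-D3(BJ)/def2-TZVP, give or take 0.9 kcal/mol (how far the span above reaches from its median); that margin is on the change of level alone. Worked on this step, -53.9 kcal/mol plus 4.4 kcal/mol makes -49.5 kcal/mol, against -49.4 kcal/mol at B3LYP-D3(BJ)/def2-TZVP, 0.1 kcal/mol away, inside the margin.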